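The drawn step, for later me: `[CH:1]#[N+:5][NH-:3].CCOC(=O)C[C:7]#[CH:9]>>CCOC(=O)C[c:7]1[nH:3][n:5][cH:1][cH:9]1`. On the left, C1 carries a lone hydrogen and is triple-bonded to N5, which bears the formal plus charge. N3 sits at the far end with a hydrogen and the formal minus charge. On the right, C9 is the terminal alkyne carbon with its hydrogen, while C7 carries a methylene, and that methylene leads on to the ethyl ester group. Two bonds form, C1-C9 and N3-C7, and the product is a five-membered ring with the methylene still on C7.

As drawn, from left to right, this step is a 1,3-dipolar cycloaddition of a nitrile imine to an alkyne.

Before any numbers, the structures alone. The forecaster reasoned that the parent nitrile imine was among the most reactive partners of its class. The forecaster thought it had little stabilization and needed only a cheap bend toward the alkyne. The forecaster reasoned that the alkyne would be a somewhat stiffer partner, yet that the barrier would stay low. The forecaster argued that two pi bonds went for two sigma bonds, that the ring became aromatic and that the high-energy partner was used up. It expected a strongly exothermic step from all that.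

Now the height of the climb, and the convention for everything here. The setting, unless another is named: electronic energy, ωB97M-V/def2-TZVP//B3LYP-D3(BJ)/def2-SVP, the gas phase, with a barrier measured from the separated molecules. The calculation finds a 6.8 kcal/mol barrier at ωB97M-V/def2-TZVP//B3LYP-D3(BJ)/def2-SVP in the gas phase, in electronic energy, above the separated molecules. The blind forecast of 11.0 kcal/mol for the barrier in electronic energy above the separated molecules at ωB97M-V/def2-TZVP//B3LYP-D3(BJ)/def2-SVP in the gas phase proved 4.2 kcal/mol too high.

That one saddle point carries several numbers, so the level of theory comes next. Keeping the structures of the saddle point and of the minima on both sides as B3LYP-D3(BJ)/def2-SVP gave them, the barrier in electronic energy above the separated molecules in the gas phase is 2.6 kcal/mol at B3LYP-D3(BJ)/def2-SVP, 3.9 kcal/mol at M06-2X/6-31G(d), 4.8 kcal/mol at PBE0-D3(BJ)/def2-TZVP, 7.3 kcal/mol at ωB97X-D/6-311+G(d,p) and 6.8 kcal/mol at ωB97M-V/def2-TZVP. Taking each against the geometry's own level, going from B3LYP-D3(BJ)/def2-SVP to M06-2X/6-31G(d)//B3LYP-D3(BJ)/def2-SVP, in electronic energy in the gas phase, raises the barrier, counted from the separated molecules, by 1.3 kcal/mol. Next, going from B3LYP-D3(BJ)/def2-SVP to PBE0-D3(BJ)/def2-TZVP//B3LYP-D3(BJ)/def2-SVP, in electronic energy in the gas phase, raises the barrier, counted from the separated molecules, by 2.2 kcal/mol. The third entry: going from B3LYP-D3(BJ)/def2-SVP to ωB97X-D/6-311+G(d,p)//B3LYP-D3(BJ)/def2-SVP, in electronic energy in the gas phase, raises the barrier, counted from the separated molecules, by 4.7 kcal/mol.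

The medium goes last, with two continuum models for each of two solvents. Going from the gas phase to a conductor-like polarizable continuum model of toluene at B3LYP-D3(BJ)/def2-SVP, in electronic energy, raises the barrier, counted from the separated molecules, by 2.7 kcal/mol. In the same way, going from the gas phase to the SMD (solvation model based on density) continuum model of toluene at B3LYP-D3(BJ)/def2-SVP, in electronic energy, raises the barrier, counted from the separated molecules, by 1.6 kcal/mol. Moving to the second solvent, going from the gas phase to a conductor-like polarizable continuum model of acetonitrile at B3LYP-D3(BJ)/def2-SVP, in electronic energy, raises the barrier, counted from the separated molecules, by 4.9 kcal/mol. Finally, going from the gas phase to the SMD (solvation model based on density) continuum model of acetonitrile at B3LYP-D3(BJ)/def2-SVP, in electronic energy, raises the barrier, counted from the separated molecules, by 3.8 kcal/mol.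

Where does the step lead? The step has a reaction energy of -105.1 kcal/mol at B3LYP-D3(BJ)/def2-SVP in the gas phase, in electronic energy, between the minima at the two ends of the path. Next comes a reaction energy of -108.6 kcal/mol at ωB97M-V/def2-TZVP//B3LYP-D3(BJ)/def2-SVP in the gas phase, in electronic energy, between the minima at the two ends of the path. The path also gives a reaction energy of -114.9 kcal/mol at ωB97M-V/def2-TZVP//B3LYP-D3(BJ)/def2-SVP in the gas phase, in electronic energy, between the separate, relaxed molecules of the two sides. The blind forecast of -78.0 kcal/mol for the reaction energy in electronic energy between the separate, relaxed molecules of the two sides at ωB97M-V/def2-TZVP//B3LYP-D3(BJ)/def2-SVP in the gas phase proved 36.9 kcal/mol too high.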